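`CS[C:1](=[S:9])[O:5][C:6]1(C(F)(F)F)CC[CH2:4]1`

The bonds to make and break here are H4-S9, H4-C4 and C6-O5, with their heavy atoms labelled in this reaction: `CS[C:1](=[S:9])[O:5][C:6]1(C(F)(F)F)CC[CH2:4]1>>CS[C:1]([SH:9])=[O:5].FC(F)(F)[C:6]1=[CH:4]CC1`. As drawn, from left to right, this step is a Chugaev elimination.

On the left stands one molecule, `CS[C:1](=[S:9])[O:5][C:6]1(C(F)(F)F)CC[CH2:4]1`. Its C1 carries a methylthio group, a double bond to S9 and a single bond to O5. O5 links C1 to C6, a carbon of a four-membered ring, and C6 also bears a trifluoromethyl group. C4 is a methylene carbon next to C6 in that ring, and H4 is one of its two hydrogens. On the right stand two molecules. One is `CS[C:1](=[O:5])[SH:9]`, where C1 carries the methylthio group, a single bond to S9 and a double bond to O5, and S9 holds the former H4. The other is the cyclobutene `FC(F)(F)[C:6]1=[CH:4]CC1`, with the trifluoromethyl group on C6. H4 passes from C4 to S9: H4-S9 forms and H4-C4 breaks. C6-O5 breaks as well. C4-C6 rises to a double bond, O5-C1 rises to a double bond, and C1-S9 drops to a single bond. At the transition state, H4, S9, C1, O5, C6 and C4 form a ring of six atoms.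

The energies are electronic, in the gas phase; each reaction energy is taken between the separate, relaxed molecules of the two sides; the geometries come from B3LYP-D3(BJ)/def2-SVP and stay the same at both levels. This step's reaction energy reads 9.3 kcal/mol at B3LYP/def2-SVP and 17.6 kcal/mol at B3LYP-D3(BJ)/def2-SVP, a shift of +8.3 kcal/mol. Over 224 counted steps of this class, the median shift is +7.8 kcal/mol and eight of ten fall between +5.5 kcal/mol and +10.0 kcal/mol; not among those counted, this step lies inside that span. For a further step in this class, the class's rule gives that step's reaction energy at B3LYP-D3(BJ)/def2-SVP as the one at B3LYP/def2-SVP plus 7.8 kcal/mol, usually to within 2.3 kcal/mol, as far as that span reaches from the median; it is the shift's spread that the margin measures: how near either level comes to the true value is another matter. This step by the rule: 9.3 kcal/mol plus 7.8 kcal/mol comes to 17.1 kcal/mol; at B3LYP-D3(BJ)/def2-SVP the calculation gives 17.6 kcal/mol; the two values lie 0.5 kcal/mol apart, inside the margin; if the 7.8 kcal/mol is left out, the gap comes to 8.3 kcal/mol.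

How often such an estimate holds was counted on some computed cases of the class; for further cases it may hold less often.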